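`C[C@H:7](Br)[C:5](=[O:3])[CH:2]=[N+:6]=[N-:4]`

C7-C2 is the bond to be made, and C7-C5 and C2-N6 are the bonds to be broken, in `C[C@H:7](Br)[C:5](=[O:3])[CH:2]=[N+:6]=[N-:4]>>C[C@H:7](Br)[CH:2]=[C:5]=[O:3].[N:6]#[N:4]`. As drawn, from left to right, this step is a Wolff rearrangement.

What is the reactant? It is a diazo ketone whose carbon chain runs from an unlabelled methyl group through C7 and C5 to C2. C5 is the carbonyl carbon, doubly bonded to O3. C2 bears one hydrogen and is drawn with a double bond to N6. N6 carries a formal positive charge, and N4, at the end of the chain, a formal negative charge.

What sits at the migrating carbon? C7 bears the methyl group, a bromine atom and a hydrogen, and it is a stereocentre. These three substituents stay on C7 on both sides of the arrow. Its fourth bond runs to C5 in the reactant and to C2 in the product. The drawn structures give C7 the same handedness, with C2 standing in the place of C5.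

What becomes of the nitrogen atoms? C2-N6 breaks, and N6 and N4 leave as dinitrogen, `N#N`, a neutral molecule with a triple bond between them.

What is new in the carbon product? It is the ketene `C[C@H:7](Br)[CH:2]=[C:5]=[O:3]`. C5-C2 rises to a double bond, and C2 now bears C7 and its hydrogen. C5 now bears only C2 and O3, and C5-O3 is drawn as a double bond on both sides of the arrow.

Electronic energies in the gas phase, barriers from the reactant at its lowest located minimum; both levels on geometries from B3LYP-D3(BJ)/def2-SVP. This step's barrier reads 45.2 kcal/mol at B3LYP/def2-SVP and 45.4 kcal/mol at B3LYP-D3(BJ)/def2-SVP, a move by +0.2 kcal/mol. That move has a median of 0.0 kcal/mol in its class (97 steps computed alike) and runs from -0.7 kcal/mol to +0.8 kcal/mol in eight of ten: this step lies inside that span. The class's median move, 0.0 kcal/mol, is small: what counts on a next step of this class computed alike is the allowance: the barrier at B3LYP/def2-SVP with the median added came within 0.8 kcal/mol of the barrier at B3LYP-D3(BJ)/def2-SVP in eight of ten or more of these steps. For this step too the sum came within the allowance: 45.2 kcal/mol, 0.2 kcal/mol from its barrier at B3LYP-D3(BJ)/def2-SVP. This step's barrier is better taken from ωB97M-V/def2-TZVP, which on the same geometries gives 35.2 kcal/mol.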